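Start with what the drawings alone tell. The chloro member is `Cl[C:2]1=[CH:1][CH:4]=[CH:3]C1.FC(F)(F)[CH:8]=[O:7]>>FC(F)(F)[C@@H:8]1[C@:2]2(Cl)C[C@@H:3]([CH:4]=[CH:1]2)[O:7]1`, and the methyl member is `C[C:2]1=[CH:1][CH:4]=[CH:3]C1.FC(F)(F)[CH:8]=[O:7]>>C[C@@:2]12C[C@@H:3]([CH:4]=[CH:1]1)[O:7][C@@H:8]2C(F)(F)F`. In each, a five-membered ring holding two double bonds meets an aldehyde that bears a trifluoromethyl group on C8. Two bonds form: C2-C8 is a new bond, and C3-O7 is a new bond. C2-C1 drops to a single bond, C4-C3 drops to a single bond, C8-O7 drops to a single bond, and C1-C4 rises to a double bond. The reacting atoms form a ring of six atoms at the transition state, and both members are taken in the exo arrangement. The one group that differs sits on C2 itself, an atom that takes up a new bond and ends up with four neighbours that are not hydrogen.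

What would somebody say who had only these drawings? The forecaster reasoned that the aldehyde would take up electron density and that the ring would have to supply it. It reasoned that positive character would build on C2. The methyl group was thought to be a plain donor that should support such a charge. The chloro group, in the forecaster's view, would give with its lone pair but should pull inductively against that. The forecaster judged the two groups alike in size, and it thought that the electronic difference would decide. It therefore expected the methyl member to have the lower barrier, by a clear margin that should stay moderate.

Before any energy can be trusted, its convention has to be known: what follows is electronic energy at ωB97M-V/def2-TZVP on geometries from B3LYP-D3(BJ)/def2-SVP in the gas phase wherever nothing else is named, with each barrier counted from the separated molecules. On which member stands where, the blind forecast that the methyl member would have the lower barrier holds: the barrier in electronic energy above the separated molecules at ωB97M-V/def2-TZVP//B3LYP-D3(BJ)/def2-SVP in the gas phase for the chloro member, 16.5 kcal/mol, is higher than that for the methyl member, 13.9 kcal/mol. How wide is the gap? In the calculation, the barrier in electronic energy above the separated molecules at ωB97M-V/def2-TZVP//B3LYP-D3(BJ)/def2-SVP in the gas phase of the chloro member lies 2.6 kcal/mol above that of the methyl member. The blind forecast of 2.0 kcal/mol for the gap by which the methyl member would lie below the other, both barriers taken in electronic energy above the separated molecules at ωB97M-V/def2-TZVP//B3LYP-D3(BJ)/def2-SVP in the gas phase, came out 0.6 kcal/mol too small, which counts as a hit.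

Next question: what do the two saddle points look like? A word on bond orders is needed beforehand: by bond order is meant the Wiberg bond order in the IAO basis, at B3LYP-D3(BJ)/def2-SVP. The substituent stands on C2. The bond to ask about is C2-C8, then C3-O7 at the other end, and the optimised structures show that the two members are about the same in the C2-C8 distance, the C3-O7 distance, the share of its change in bond order that C2-C8 has made and the share of its change in bond order that C3-O7 has made, all at the transition state. As for the place along the path, the transition state is central in both members.

Where does each step end? For the products, the reaction energy in electronic energy between the separate, relaxed molecules of the two sides at ωB97M-V/def2-TZVP//B3LYP-D3(BJ)/def2-SVP in the gas phase for the chloro member, -18.3 kcal/mol, is higher than that for the methyl member, -20.4 kcal/mol.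

Does the comparison of barriers hang on the method used for the energies? At the geometries' own level, the barrier in electronic energy above the separated molecules at B3LYP-D3(BJ)/def2-SVP in the gas phase for the chloro member, 11.1 kcal/mol, is higher than that for the methyl member, 8.6 kcal/mol.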